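Three groups sit at the reacting atoms of `COC(=O)[C:7]#[N+:6][N-:3]C.CCC[C:4]#[N:9]>>CCC[c:4]1[n:3](C)[n:6][c:7](C(=O)OC)[n:9]1`: a methyl ester group on C7, a methyl group on N3 and a propyl group on C4. The step drawn here, read from left to right, is a 1,3-dipolar cycloaddition of a nitrile imine to a cyano group. In `C[N-:3][N+:6]#[C:7]C(=O)OC` the reacting atoms form the chain C7, N6, N3, with a triple bond between C7 and N6, a formal positive charge on N6 and a formal negative charge on N3. In `CCC[C:4]#[N:9]` the triple bond of the cyano group lies between C4 and N9, and N9 is bonded to C4 alone. Two bonds form: C7-N9 forms between the ester-bearing carbon of one molecule and the cyano nitrogen of the other, and N3-C4 forms between the methyl-bearing nitrogen and the cyano carbon. C7-N6 and N9-C4, each triple in the reactants, are bonds of the ring in `CCC[c:4]1[n:9][c:7](C(=O)OC)[n:6][n:3]1C`. This neutral product has a five-membered ring, drawn in the sequence N3, N6, C7, N9, C4. All barriers rest on electronic energies from B3LYP-D3(BJ)/def2-SVP; a barrier is counted from the separated molecules; every structure stays as optimised in the gas phase; a solvent model changes the energy alone. For this step the calculation gives a barrier of 5.0 kcal/mol in the gas phase and of 6.8 kcal/mol in a conductor-like polarizable continuum model of toluene, and the shift is +1.8 kcal/mol. In the class as counted, 48 steps, this change of medium moves the barrier by +2.1 kcal/mol in the median; +1.2 kcal/mol to +2.6 kcal/mol covers eight of ten steps; this step, itself counted, lies within that span. If a further step of this class is in question, the estimate of the barrier in the conductor-like model of toluene is the value in the gas phase plus 2.1 kcal/mol, in most cases within 0.9 kcal/mol, the span's greatest distance from the median; no error of a continuum model is in that margin, only the spread of the shift. Worked through for this step, 5.0 kcal/mol plus 2.1 kcal/mol equals 7.1 kcal/mol, beside 6.8 kcal/mol computed in the conductor-like model of toluene; the two lie 0.3 kcal/mol apart, inside the margin; without the 2.1 kcal/mol of the rule the gap is 1.8 kcal/mol.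

How often such an estimate holds was counted on some computed cases of the class; for further cases it may hold less often.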